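Start with what the drawing allows: `C[c:8]1nc[cH:3][n:7][n:6]1.COB(OC)[C:1]#[CH:5]>>COB(OC)[c:1]1[cH:3]cn[c:8](C)[cH:5]1.[N:7]#[N:6]`. The ring molecule `C[c:8]1nc[cH:3][n:7][n:6]1` has six ring atoms, three of them nitrogen. A methyl group sits on C8, which stands between N6 and another ring nitrogen, while C3 carries a hydrogen and is bonded to N7. In `[CH:5]#[C:1]B(OC)OC`, a boron with two methoxy groups sits on C1 and a hydrogen on C5. As drawn, C8-C5 forms and C3-C1 forms; C8-N6 breaks and N7-C3 breaks.

As drawn, from left to right, this step is a Diels-Alder reaction of a triazine or pyridazine with an alkyne in which dinitrogen leaves in the same kinetic step. From the saddle point the path followed at this level leads down to the aromatic ring and dinitrogen and passes the bicyclic adduct's geometry without stopping at a minimum.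

What must be known before anyone quotes one barrier for this saddle point? Which kind of energy is meant, and at which level? How far does each choice move the number? Unless something else is named, an energy here is an electronic energy at ωB97M-V/def2-TZVP on geometries from B3LYP-D3(BJ)/def2-SVP in the gas phase and a barrier is counted from the separated molecules. On that convention the step has a 21.1 kcal/mol barrier in electronic energy above the separated molecules at ωB97M-V/def2-TZVP//B3LYP-D3(BJ)/def2-SVP in the gas phase.

Can a bare electronic energy be trusted as the only figure? With zero-point energy counted, the step has a 22.2 kcal/mol barrier in electronic energy with zero-point energy above the separated molecules at ωB97M-V/def2-TZVP//B3LYP-D3(BJ)/def2-SVP in the gas phase. Seen as a shift, the barrier, counted from the separated molecules, rises by 1.1 kcal/mol when electronic energy with zero-point energy takes the place of electronic energy at B3LYP-D3(BJ)/def2-SVP in the gas phase. And enthalpy? The calculation arrives at a 21.4 kcal/mol barrier in enthalpy above the separated molecules at ωB97M-V/def2-TZVP//B3LYP-D3(BJ)/def2-SVP in the gas phase. As a shift, the barrier, counted from the separated molecules, moves by 0.3 kcal/mol when enthalpy takes the place of electronic energy at B3LYP-D3(BJ)/def2-SVP in the gas phase: the two values count as about the same.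

Free energy is the next thing to test. The harmonic treatment brings a 35.9 kcal/mol barrier in free energy (harmonic, 1 atm) above the separated molecules at ωB97M-V/def2-TZVP//B3LYP-D3(BJ)/def2-SVP in the gas phase. Seen as a shift, the barrier, counted from the separated molecules, rises by 14.8 kcal/mol when free energy (harmonic, 1 atm) takes the place of electronic energy at B3LYP-D3(BJ)/def2-SVP in the gas phase. Does the handling of the low modes matter? With that treatment the step shows a 36.5 kcal/mol barrier in free energy (low modes after Grimme, 1 atm) above the separated molecules at ωB97M-V/def2-TZVP//B3LYP-D3(BJ)/def2-SVP in the gas phase.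

One more choice remains open. A standard state is the agreed reference at which each species is counted, and for a dissolved species that reference is a fixed concentration. On the concentration footing, the harmonic treatment brings a 34.1 kcal/mol barrier in free energy (harmonic, 1 M) above the separated molecules at ωB97M-V/def2-TZVP//B3LYP-D3(BJ)/def2-SVP in the gas phase. With the low-mode treatment as well, the step has a 34.6 kcal/mol barrier in free energy (low modes after Grimme, 1 M) above the separated molecules at ωB97M-V/def2-TZVP//B3LYP-D3(BJ)/def2-SVP in the gas phase.

What of the level of theory, with the geometries left as they are? On the geometries optimised at B3LYP-D3(BJ)/def2-SVP, the saddle point's and those of the minima on both sides, the barrier in electronic energy above the separated molecules in the gas phase comes to 17.2 kcal/mol at B3LYP-D3(BJ)/def2-SVP, 16.4 kcal/mol at B3LYP-D3(BJ)/6-31G(d), 22.0 kcal/mol at ωB97X-D/6-311+G(d,p), 23.7 kcal/mol at ωB97X-D/def2-TZVP and 21.1 kcal/mol at ωB97M-V/def2-TZVP. How far does each level stand from the one that made the geometries? With B3LYP-D3(BJ)/def2-SVP as the reference, B3LYP-D3(BJ)/6-31G(d)//B3LYP-D3(BJ)/def2-SVP moves the barrier, counted from the separated molecules, by no more than 0.8 kcal/mol, in electronic energy in the gas phase: the two values count as about the same. With B3LYP-D3(BJ)/def2-SVP as the reference, ωB97X-D/6-311+G(d,p)//B3LYP-D3(BJ)/def2-SVP gives a barrier, counted from the separated molecules, that is 4.8 kcal/mol higher, in electronic energy in the gas phase. With B3LYP-D3(BJ)/def2-SVP as the reference, ωB97X-D/def2-TZVP//B3LYP-D3(BJ)/def2-SVP gives a barrier, counted from the separated molecules, that is 6.5 kcal/mol higher, in electronic energy in the gas phase.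

Where does the step lead? The path has a reaction energy of -85.3 kcal/mol in electronic energy between the minima at the two ends of the path at B3LYP-D3(BJ)/def2-SVP in the gas phase. The step has a reaction energy of -88.6 kcal/mol in electronic energy between the minima at the two ends of the path at ωB97M-V/def2-TZVP//B3LYP-D3(BJ)/def2-SVP in the gas phase.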